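The step as drawn is `COC(=O)[C@:2]12[C@](C)(SC)C[C@H:3]([CH:9]=[CH:8]1)[O:5][C:6]2=O>>COC(=O)[C:2]1=[CH:8][CH:9]=[CH:3]C[C@@]1(C)SC.O=[C:6]=[O:5]`. The step drawn here, read from left to right, is a retro-Diels-Alder loss of carbon dioxide from the bicyclic adduct of a 2-pyrone and an alkene. C2 carries a methyl ester group, and the ring carbon next to it carries a methyl group and a methylthio group; C3 carries one hydrogen and stands next to a ring methylene group. In the reactant, C2 and C3 are the two bridgeheads of a bicyclic skeleton with three bridges of two atoms each. The first bridge is the alkene between C8 and C9. The second is the lactone unit, in which O5 is bonded to C3, while C6 is bonded to C2 and bears a carbonyl oxygen. The third consists of the methylene group and the carbon with the methyl and methylthio groups. Two molecules stand on the product side: a six-membered carbocycle, a cyclohexadiene with the methyl ester group on C2, and carbon dioxide, built from C6, O5 and the carbonyl oxygen of the lactone. C2-C6 breaks and C3-O5 breaks. The drawing shows no new bond between atoms that are unlinked in the reactant. Four bonds between atoms linked on both sides change as drawn: C2-C8 rises to a double bond, C9-C3 rises to a double bond, C8-C9 drops to a single bond, and O5-C6 rises to a double bond. C2 and C3 are stereocentres in the reactant and alkene carbons in the cyclohexadiene. A reaction energy here is the product side's energy less the reactant side's, taken between the separate, relaxed molecules of the two sides; throughout this class one molecule becomes two; a single level serves throughout, B3LYP-D3(BJ)/def2-SVP in the gas phase, for geometries and harmonic frequencies too; free energies are for ideal gases at 298.15 K, each species at 1 atm. The electronic reaction energy of this step, -10.1 kcal/mol, becomes -25.4 kcal/mol in free energy: the correction amounts to -15.3 kcal/mol. One molecule ends as two, so vibration has turned into free motion: the entropy term alone comes to -13.4 kcal/mol; zero-point energy and thermal enthalpy make up the other -1.9 kcal/mol of the correction. For the 8,144 computed steps of whatever class in which one molecule becomes two, the largest with 24 non-hydrogen atoms, the median correction is -15.1 kcal/mol, four in five from -17.1 kcal/mol to -13.3 kcal/mol; for a similar step of a class not counted here: take 15.1 kcal/mol off its electronic reaction energy; margin 2.0 kcal/mol. The margin is too narrow for some kinds of splitting, though, which take off about 18 kcal/mol. Narrowed to this class (384 counted steps) the median correction is -15.2 kcal/mol and four in five fall between -15.6 kcal/mol and -14.8 kcal/mol; the step told here stands inside that range. To estimate the reaction energy in free energy of a further step of this class, take 15.2 kcal/mol off its electronic reaction energy and allow 0.4 kcal/mol, as far as that range reaches from the median; such a margin covers the correction alone and says nothing of how accurate either reaction energy is. The coarser rule, worked on this step, gives -25.2 kcal/mol where the calculation has -25.4 kcal/mol: 0.2 kcal/mol apart, inside the coarser rule's margin of 2.0 kcal/mol. The class's rule, worked likewise: -10.1 kcal/mol less 15.2 kcal/mol gives -25.3 kcal/mol, 0.1 kcal/mol from the computed -25.4 kcal/mol, inside the class's margin of 0.4 kcal/mol; on this step the class's rule is the closer of the two.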